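`O=[N+]([O-])/[CH:5]=[CH:1]/[CH:6]=[CH2:4].C[C:2](C(=O)C(F)(F)F)=[CH2:9]`

The ring in which the bonds change has six atoms: C5, C1, C6 and C4 come from `C=C/C=C/[N+](=O)[O-]`, and C2 and C9 come from `C=C(C)C(=O)C(F)(F)F`. With these labels, the whole reaction is written `O=[N+]([O-])/[CH:5]=[CH:1]/[CH:6]=[CH2:4].C[C:2](C(=O)C(F)(F)F)=[CH2:9]>>C[C@:2]1(C(=O)C(F)(F)F)[C@@H:5]([N+](=O)[O-])[CH:1]=[CH:6][CH2:4][CH2:9]1`. The step drawn here, read from left to right, is a Diels-Alder reaction.

In the four-carbon chain, C5 carries the nitro group and C4 is a methylene end. In the partner, C2 carries a methyl group and the trifluoroacetyl group, and C9 is a methylene end. Two bonds form, C4-C9 and C5-C2, and these close the ring. Within the old chain, C1-C5 and C4-C6 each drop to a single bond, while C6-C1 rises to a double bond. C9-C2 also drops to a single bond. The product `C[C@:2]1(C(=O)C(F)(F)F)[C@@H:5]([N+](=O)[O-])[CH:1]=[CH:6][CH2:4][CH2:9]1` has a six-membered carbon ring with one double bond, and its neighbouring ring atoms C2 and C5 are both stereocentres. The transition state of this step is endo, with the trifluoroacetyl group as the reference group, and s-cis.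

How high does the saddle point stand above the two separated molecules? How far does that figure move when the same geometries are taken to other levels? And how much energy separates the two ends of the path?

Unless something else is named, barriers are counted from the separated molecules and given in electronic energy, in the gas phase, at ωB97M-V/def2-TZVP//B3LYP-D3(BJ)/def2-SVP. On that footing, the step has a 16.1 kcal/mol barrier in electronic energy above the separated molecules at ωB97M-V/def2-TZVP//B3LYP-D3(BJ)/def2-SVP in the gas phase. On the geometries optimised at B3LYP-D3(BJ)/def2-SVP, the saddle point's and those of the minima on both sides, the barrier in electronic energy above the separated molecules in the gas phase comes to 6.9 kcal/mol at B3LYP-D3(BJ)/def2-SVP, 13.3 kcal/mol at B3LYP-D3(BJ)/def2-TZVP, 5.5 kcal/mol at PBE0-D3(BJ)/def2-SVP, 11.1 kcal/mol at ωB97X-D/def2-SVP and 16.1 kcal/mol at ωB97M-V/def2-TZVP. Each of these numbers can also be compared with the one from the level of the geometry itself. In the first comparison, in electronic energy in the gas phase, the change from B3LYP-D3(BJ)/def2-SVP to B3LYP-D3(BJ)/def2-TZVP//B3LYP-D3(BJ)/def2-SVP raises the barrier, counted from the separated molecules, by 6.4 kcal/mol. In the second, in electronic energy in the gas phase, the change from B3LYP-D3(BJ)/def2-SVP to PBE0-D3(BJ)/def2-SVP//B3LYP-D3(BJ)/def2-SVP lowers the barrier, counted from the separated molecules, by 1.4 kcal/mol. In the third, in electronic energy in the gas phase, the change from B3LYP-D3(BJ)/def2-SVP to ωB97X-D/def2-SVP//B3LYP-D3(BJ)/def2-SVP raises the barrier, counted from the separated molecules, by 4.2 kcal/mol.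

There remains the place where the step leads, the ring product. The path ends with a -33.5 kcal/mol reaction energy in electronic energy between the minima at the two ends of the path at B3LYP-D3(BJ)/def2-SVP in the gas phase. The step has a -37.3 kcal/mol reaction energy in electronic energy between the minima at the two ends of the path at ωB97M-V/def2-TZVP//B3LYP-D3(BJ)/def2-SVP in the gas phase.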